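`C[C:1]#[CH:4].C1CC1[S:9][OH:7]>>C/[CH:1]=[CH:4]/[S@:9](C1CC1)=[O:7]`

`C[C:1]#[CH:4].COC(=O)C[S:9][OH:7]>>COC(=O)C[S@:9](/[CH:4]=[CH:1]/C)=[O:7]`

One class holds both reactions shown: taken from left to right as drawn, either one is a syn addition of a sulfenic acid to an alkyne over five centres, giving the vinyl sulfoxide.

The single change between the two structures is the group on S9: the cyclopropyl member has a three-membered carbon ring there, bonded to S9 through one ring carbon, and the (methoxycarbonyl)methyl member has a methylene carbon bonded to S9, and that carbon carries the ester group. Each left-hand side has two molecules. One is propyne, with a methyl group on C1, a triple bond C1-C4 and a hydrogen on C4. The other is the sulfenic acid, in which S9 is bonded to O7 and O7 carries H7. Each right-hand side has one molecule, the vinyl sulfoxide. In both members the right-hand side has two bonds that the left-hand side lacks, C1-H7 and C4-S9, and O7-H7 is gone. C1-C4 is drawn triple on the left and double on the right, and the sulfur-oxygen bond is drawn single on the left and double on the right. The changed group sits on S9 on both sides, on an atom whose bonds change; the ester part of the (methoxycarbonyl)methyl member is one carbon removed from S9.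

Right-hand side less left-hand side, taken between the separate, relaxed molecules of the two sides: that is either member's reaction energy; structures are not part of the comparison: reactants and products are those of B3LYP-D3(BJ)/def2-SVP, and so are the harmonic frequencies; the reaction energies compared come from the single level B3LYP-D3(BJ)/def2-SVP, for the gas phase; reaction energies are ranked with their signs, the more negative being the lower, and not ranked at 1.0 kcal/mol or less apart; in the free energies the temperature is 298.15 K and each molecule is an ideal gas at 1 atm; both reactions join two molecules into one; the entropy lost with the free motion of two molecules enters only the free energy, with a plus sign.

In electronic energy the cyclopropyl member shows a reaction energy of -26.3 kcal/mol, the (methoxycarbonyl)methyl member one of -22.7 kcal/mol, so that the cyclopropyl member lies 3.6 kcal/mol lower.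

Taken in free energy, the reaction energy is -11.9 kcal/mol in the cyclopropyl member's case and -8.8 kcal/mol in the (methoxycarbonyl)methyl member's; the cyclopropyl member's reaction energy is the lower of the two, by 3.1 kcal/mol.

On paper, the (methoxycarbonyl)methyl member's reaction forwards and the cyclopropyl member's backwards add up to an exchange, whose energy is the (methoxycarbonyl)methyl member's reaction energy less the cyclopropyl member's.

The cyclopropyl member's reaction energy shifts by +14.4 kcal/mol between electronic energy and free energy; the (methoxycarbonyl)methyl member's shifts by +13.9 kcal/mol; that takes the difference from +3.6 kcal/mol to +3.1 kcal/mol: a change of 0.5 kcal/mol.

Within the class (279 counted pairs from 200 reactions), the median sizes are 14.5 kcal/mol for the shift of a reaction energy and 0.4 kcal/mol for the change of a difference; in eight pairs out of ten the change stays at 0.7 kcal/mol or less; of 191 pairs with a lower member in electronic energy, that member is still the lower in free energy in 178, the other one in none, and the call is too close in 13; this pair is one of the pairs counted for the class.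

For a pair of the class that was not counted, carry the difference in electronic energy over unchanged; eight times out of ten the difference in free energy lies within 0.7 kcal/mol of that; of the 191 ranked pairs the ranking survives in 178; for a single reaction energy the median shift is 14.5 kcal/mol: at least twice a difference's 0.4 kcal/mol; the 0.7 kcal/mol reflects how the differences scatter, not how accurate the harmonic treatment is.

For this pair the rule is off by 0.5 kcal/mol, a miss within the 0.7 kcal/mol that covers eight pairs in ten; the ranking is the same both times: the cyclopropyl member lies lower in electronic energy and in free energy.

How often such an estimate holds was counted on some computed cases of the class; for further cases it may hold less often.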